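What happens to this ring when it loses its two nitrogens, and how high is the climb to get there?

Let us take it slowly and start from the drawing: `Br[C:9]1=[CH:1][C@@H:7](c2ccccc2)[N:2]=[N:5][CH2:3]1>>Br[C:9](/[CH:1]=[CH:7]\c1ccccc1)=[CH2:3].[N:2]#[N:5]`.

Read the ring on the left atom by atom. It has six members: C9, C1, C7, N2, N5 and C3. C9 carries the bromine atom and is joined by a double bond to C1, which carries one hydrogen. The next ring atom, C7, carries the phenyl group and one hydrogen. C7 is bonded to N2, N2 is joined to N5 by a double bond, and N5 is bonded to C3. C3 is a methylene carbon, and its other ring bond goes back to C9. The two nitrogens therefore sit between two different carbons: one bears the phenyl group, and the other bears only hydrogens and stands next to the carbon with the bromine.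

Now read the right-hand side. The two nitrogens leave as dinitrogen, `[N:2]#[N:5]`, and the four carbons remain as an open chain, `[CH2:3]=[C:9](Br)/[CH:1]=[CH:7]\c1ccccc1`. The bromine is still on C9 and the phenyl group is still on C7. On the way there, C7-N2 breaks and C3-N5 breaks. C1-C9 drops to a single bond, while C7-C1 and C9-C3 each rise to a double bond. The link between the two nitrogens, double in the ring, is triple in dinitrogen.

As drawn, from left to right, this step is a retro-Diels-Alder loss of dinitrogen from a 3,6-dihydropyridazine to a diene.

Before any number, consider what one would expect from these structures alone. The forecaster reasoned that both ring bonds would break across one transition state. It expected no intermediate between the two events, and it reasoned that the stability of departing dinitrogen would pull them into one path. The forecaster argued that the two bonds should still differ. The phenyl group should spread out the radical character developing at C7, whereas C3 would have only the bromine-bearing alkene to help it. C7-N2 should therefore run ahead of C3-N5. The forecaster judged that the transition state would be central. It reasoned that the phenyl group should trim the thermal barrier of such a ring, and it guessed one figure for what would remain.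

Now to the calculation, and two conventions come with its numbers. What follows is electronic energy at B3LYP-D3(BJ)/def2-SVP in the gas phase wherever nothing else is named, with each barrier counted from the minimum at the reactant end of the path. Charges are IAO charges and bond orders are Wiberg bond orders in the IAO basis.

Walk along the path from the reactant end and keep your eye on the two ring bonds, their lengths and their bond orders. Stop on the way up and look at C7-N2 and C3-N5: at 24% of the stretch of the path in which the bonds change the electronic energy at B3LYP-D3(BJ)/def2-SVP in the gas phase is 8.9 kcal/mol above the minimum at the reactant end of the path, with C7-N2 at 1.88 Å (bond order 0.59), C3-N5 at 1.66 Å (0.75).

Where does the transition state lie? The transition state comes at 31% of the stretch of the path in which the bonds change.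

How high is it? The calculation gives a barrier in electronic energy above the minimum at the reactant end of the path at B3LYP-D3(BJ)/def2-SVP in the gas phase that comes to 9.5 kcal/mol. Beside that barrier stands a barrier in electronic energy above the minimum at the reactant end of the path at ωB97M-V/def2-TZVP//B3LYP-D3(BJ)/def2-SVP in the gas phase that comes to 13.6 kcal/mol. Concerning the height, the blind forecast of 32.0 kcal/mol for the barrier in electronic energy above the minimum at the reactant end of the path at B3LYP-D3(BJ)/def2-SVP in the gas phase lies 22.5 kcal/mol over the calculated value. The blind forecast that the transition state would be central does not hold: judged by how far the bond changes have come, the transition state is early.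

Do the two ring bonds change together or one after the other? Each bond has its own mark along the stretch, and those two marks are the place to look. C7-N2 reaches half of its change at 34% of the stretch of the path in which the bonds change, and C3-N5 reaches half of its change at 43% of that stretch. As to the sequence of the two, the blind forecast that C7-N2 would change before C3-N5 along the path has the numbers leaning its way: they put C7-N2 ahead, though not by enough on every measure for a firm call. The forecast that the path would run in one stage holds: the path runs in one stage.

Next, go past the saddle point and look at the same two bonds once more. Here at 74% of the stretch of the path in which the bonds change the electronic energy at B3LYP-D3(BJ)/def2-SVP in the gas phase is 9.6 kcal/mol below the minimum at the reactant end of the path, with C7-N2 at 2.32 Å (bond order 0.11), C3-N5 at 2.21 Å (0.14). At 74% of that stretch the path is not yet at its end: the energy there lies 24.4 kcal/mol above the minimum at the product end of the path. The step as a whole comes with a -34.0 kcal/mol reaction energy in electronic energy between the minima at the two ends of the path at B3LYP-D3(BJ)/def2-SVP in the gas phase.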